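State which bonds change in the step `FC(F)(F)/[CH:8]=[CH:6]/[CH:4]=[CH:5]/CCC/[CH:1]=[CH:3]/C(F)(F)F>>FC(F)(F)[C@@H:8]1[CH:6]=[CH:4][C@@H:5]2CCC[C@@H:1]2[C@H:3]1C(F)(F)F` and how high its barrier is.

One trifluoromethyl group sits on C8 at one end of the chain, and a second sits on C3 at the other end. Next to C8 stands C6, which bears one hydrogen, and next to that stands C4, which also bears one hydrogen. C5 and C1 each bear one hydrogen and a methylene group, and these two methylene groups are the ends of a chain of three that links C5 to C1. Reading along the chain, C8-C6 and C4-C5 are two double bonds joined through the single bond C6-C4: this is the diene. C3-C1 is the third double bond, the dienophile, and it belongs to the same molecule. The step is therefore an intramolecular Diels-Alder reaction, and the product contains the same atoms as the reactant.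

The ends of the diene are C8 and C5, and the ends of the dienophile are C3 and C1. C8-C3 forms between the two carbons that bear the trifluoromethyl groups. C5-C1 forms between the two carbons that bear the methylene chain. C6-C4 rises to a double bond, while C8-C6, C4-C5 and C3-C1 each drop to a single bond.

The product as drawn is a bicycle, a cyclohexene ring fused to a cyclopentane ring. The three methylene carbons, C5 and C1 make up the cyclopentane ring, and C5 and C1 are shared by both rings. Both trifluoromethyl groups stay on their carbons, and C8, C5, C1 and C3 are the four stereocentres of the product.

That leaves the height of the barrier.

Energies are electronic, at B3LYP-D3(BJ)/def2-SVP; the barrier is counted from the minimum at the reactant end of the path; each number in a solvent rests on single points at the gas-phase geometries and is set against the gas phase; 0.5 kcal/mol or less counts as about the same. For this closure, the calculation gives a barrier of 22.4 kcal/mol in the gas phase. The conductor-like model raises the barrier by 0.6 kcal/mol in acetonitrile and raises it by 0.3 kcal/mol in toluene: the second counts as about the same as in the gas phase. SMD raises the barrier by 0.8 kcal/mol in acetonitrile and raises it by 0.5 kcal/mol in toluene: the second counts as about the same as in the gas phase. The conductor-like model and SMD lie within 0.5 kcal/mol of each other in the barrier, for each solvent. Charges are IAO charges. The labelled atoms are C8, C6, C4 and C5 of the diene and C1 and C3 of the dienophile: C8-C3 and C5-C1 form at them, C6-C4 rises to a double bond, and C8-C6, C4-C5 and C3-C1 each drop to a single bond. Signs aside, the labelled atoms bear about as much charge at the transition state as at the reactant end of the path. Of every 100 steps computed alike whose labelled atoms bear about as much charge, signs aside, at the transition state, acetonitrile in the conductor-like model lowers the barrier in 48, leaves it about the same in 35 and raises it in 17: this step is one of the 17 with the higher barrier; in SMD acetonitrile raises this step's barrier.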